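`C[Si:9](C)(C1CCC1)[CH2:1][C:6]#[N:2]`

Silicon in the reactant carries four groups: two methyl groups, a cyclobutyl ring and a methylene carbon, C1, which itself bears the cyano group, C6 and N2. The two methyl groups and the cyclobutyl ring stay on Si9 on both sides of the drawing. The reaction as drawn is `C[Si:9](C)(C1CCC1)[CH2:1][C:6]#[N:2]>>C[Si:9](C)(C1CCC1)[N:2]=[C:6]=[CH2:1]`. The step drawn here, read from left to right, is a 1,3 shift of silicon from carbon to nitrogen in alpha-silyl nitriles. Si9-C1 breaks and a new Si9-N2 bond forms, while C1-C6 gains double-bond character. On the right, C1, C6 and N2 make up a cumulated chain of two double bonds.

The forecaster pictured silicon bridging C1 and N2 at once. The forecaster reasoned that silicon would tolerate this bridging since it could readily expand its coordination. The forecaster expected the cyano group to take up the negative character developing at C1, which should keep the barrier from being extreme. It still expected the bending of the linear nitrile to carry a cost. For the overall energy, the forecaster reasoned that the new Si9-N2 bond would compensate much of the lost Si9-C1 bond. It also expected the cumulated chain to be less stable than the nitrile, which would leave the product above the reactant.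

The height of the saddle point needs a convention: unless something else is named, an energy here is an electronic energy at ωB97M-V/def2-TZVP on geometries from B3LYP-D3(BJ)/def2-SVP in the gas phase and a barrier is counted from the reactant at its lowest located minimum. The calculation finds a 52.2 kcal/mol barrier in electronic energy above the reactant at its lowest located minimum at ωB97M-V/def2-TZVP//B3LYP-D3(BJ)/def2-SVP in the gas phase. The blind forecast of 40.0 kcal/mol for the barrier in electronic energy above the reactant at its lowest located minimum at ωB97M-V/def2-TZVP//B3LYP-D3(BJ)/def2-SVP in the gas phase was 12.2 kcal/mol too low.

Zero-point energy is the vibrational energy that a molecule retains even in its lowest vibrational state. With this term included, the saddle point carries a 50.5 kcal/mol barrier in electronic energy with zero-point energy above the reactant at its lowest located minimum at ωB97M-V/def2-TZVP//B3LYP-D3(BJ)/def2-SVP in the gas phase. The enthalpy count yields a 50.4 kcal/mol barrier in enthalpy above the reactant at its lowest located minimum at ωB97M-V/def2-TZVP//B3LYP-D3(BJ)/def2-SVP in the gas phase. The harmonic treatment of free energy yields a 50.5 kcal/mol barrier in free energy (harmonic, 1 atm) above the reactant at its lowest located minimum at ωB97M-V/def2-TZVP//B3LYP-D3(BJ)/def2-SVP in the gas phase. Handling the low modes after Grimme leaves a 50.8 kcal/mol barrier in free energy (low modes after Grimme, 1 atm) above the reactant at its lowest located minimum at ωB97M-V/def2-TZVP//B3LYP-D3(BJ)/def2-SVP in the gas phase. The other standard state gives a 50.5 kcal/mol barrier in free energy (harmonic, 1 M) above the reactant at its lowest located minimum at ωB97M-V/def2-TZVP//B3LYP-D3(BJ)/def2-SVP in the gas phase. Its counterpart with the Grimme treatment is a 50.8 kcal/mol barrier in free energy (low modes after Grimme, 1 M) above the reactant at its lowest located minimum at ωB97M-V/def2-TZVP//B3LYP-D3(BJ)/def2-SVP in the gas phase.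

The count can also begin at the minimum at the reactant end of the path, and that zero gives a 52.2 kcal/mol barrier in electronic energy above the minimum at the reactant end of the path at ωB97M-V/def2-TZVP//B3LYP-D3(BJ)/def2-SVP in the gas phase.

What remains is where the step leads. The path has a reaction energy of 8.9 kcal/mol in electronic energy between the minima at the two ends of the path at ωB97M-V/def2-TZVP//B3LYP-D3(BJ)/def2-SVP in the gas phase. The step also has a reaction energy of 7.5 kcal/mol in electronic energy between the minima at the two ends of the path at B3LYP-D3(BJ)/def2-SVP in the gas phase. The two species have a reaction energy of 8.6 kcal/mol in electronic energy between the reactant and the product, each at its lowest located minimum at ωB97M-V/def2-TZVP//B3LYP-D3(BJ)/def2-SVP in the gas phase. The blind forecast of 8.0 kcal/mol for the reaction energy in electronic energy between the reactant and the product, each at its lowest located minimum at ωB97M-V/def2-TZVP//B3LYP-D3(BJ)/def2-SVP in the gas phase was 0.6 kcal/mol too low, which counts as a hit.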